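Bonds first, and here is the step as drawn: `C/[N:5]=[CH:8]/[N-:3][N+:6]#[C:4]c1ccoc1>>C[n:5]1[cH:8][n:3][n:6][c:4]1-c1ccoc1`. C4-N5 has to form, and no bond has to break. The open chain runs from N5, which carries the methyl group, through C8, N3 and N6 to C4, which carries the furan ring. Joining the two ends of that chain closes a five-membered ring. The rest of the drawing changes as well: C8-N5 drops to a single bond, N3-C8 rises to a double bond, and the triple bond C4-N6 becomes a double bond. The formal minus on N3 and the formal plus on N6 are both gone in the product. As drawn, from left to right, this step is a ring closure of an N-imidoyl nitrile imine to a 4H-1,2,4-triazole.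

How high is the climb to that ring closure? Does the height stay put when the kind of energy changes? Does it stay put when the method changes on the same geometries? And where does the step end up?

A synthetic chemist tends to hear "the barrier" as one number, yet a single saddle point can be quoted in several correct ways, so the convention has to be stated. What follows is electronic energy at ωB97M-V/def2-TZVP on geometries from B3LYP-D3(BJ)/def2-SVP in the gas phase, with each barrier counted from the minimum at the reactant end of the path, wherever nothing else is named. The ring closure faces a barrier of 4.9 kcal/mol in electronic energy above the minimum at the reactant end of the path at ωB97M-V/def2-TZVP//B3LYP-D3(BJ)/def2-SVP in the gas phase.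

Now the kinds of energy, one at a time. Zero-point energy is the vibrational energy a molecule keeps even when cooled to absolute zero. With that term counted, the step faces a barrier of 4.4 kcal/mol in electronic energy with zero-point energy above the minimum at the reactant end of the path at ωB97M-V/def2-TZVP//B3LYP-D3(BJ)/def2-SVP in the gas phase. For scale, at B3LYP-D3(BJ)/def2-SVP in the gas phase, electronic energy with zero-point energy in place of electronic energy moves the barrier, counted from the minimum at the reactant end of the path, by 0.5 kcal/mol: the two values count as about the same. Enthalpy is next, and the step shows a barrier of 3.9 kcal/mol in enthalpy above the minimum at the reactant end of the path at ωB97M-V/def2-TZVP//B3LYP-D3(BJ)/def2-SVP in the gas phase. Again for scale, at B3LYP-D3(BJ)/def2-SVP in the gas phase, enthalpy in place of electronic energy moves the barrier, counted from the minimum at the reactant end of the path, by 1.0 kcal/mol: the two values count as about the same. Free energy comes after that, in the harmonic treatment, where the calculation arrives at a barrier of 4.7 kcal/mol in free energy (harmonic, 1 atm) above the minimum at the reactant end of the path at ωB97M-V/def2-TZVP//B3LYP-D3(BJ)/def2-SVP in the gas phase. With the low modes treated after Grimme, the step faces a barrier of 4.7 kcal/mol in free energy (low modes after Grimme, 1 atm) above the minimum at the reactant end of the path at ωB97M-V/def2-TZVP//B3LYP-D3(BJ)/def2-SVP in the gas phase. The other standard state, in the harmonic treatment, brings a barrier of 4.7 kcal/mol in free energy (harmonic, 1 M) above the minimum at the reactant end of the path at ωB97M-V/def2-TZVP//B3LYP-D3(BJ)/def2-SVP in the gas phase. Back with Grimme's low modes, that standard state brings a barrier of 4.7 kcal/mol in free energy (low modes after Grimme, 1 M) above the minimum at the reactant end of the path at ωB97M-V/def2-TZVP//B3LYP-D3(BJ)/def2-SVP in the gas phase.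

Next, keep the structures as they are and swap the method used to price them. On the geometries optimised at B3LYP-D3(BJ)/def2-SVP, the saddle point's and those of the minima on both sides, the barrier in electronic energy above the minimum at the reactant end of the path in the gas phase comes to 6.3 kcal/mol at B3LYP-D3(BJ)/def2-SVP, 6.5 kcal/mol at M06-2X/6-31G(d), 6.5 kcal/mol at PBE0-D3(BJ)/def2-SVP, 6.1 kcal/mol at ωB97X-D/def2-SVP and 4.9 kcal/mol at ωB97M-V/def2-TZVP. Each method can then be set against the one that made the geometries, one comparison at a time. Set against B3LYP-D3(BJ)/def2-SVP, M06-2X/6-31G(d)//B3LYP-D3(BJ)/def2-SVP moves the barrier, counted from the minimum at the reactant end of the path, by 0.2 kcal/mol: the two values count as about the same; both barriers are in electronic energy in the gas phase. In the same way, set against B3LYP-D3(BJ)/def2-SVP, PBE0-D3(BJ)/def2-SVP//B3LYP-D3(BJ)/def2-SVP moves the barrier, counted from the minimum at the reactant end of the path, by 0.2 kcal/mol: the two values count as about the same; both barriers are in electronic energy in the gas phase. Likewise, set against B3LYP-D3(BJ)/def2-SVP, ωB97X-D/def2-SVP//B3LYP-D3(BJ)/def2-SVP moves the barrier, counted from the minimum at the reactant end of the path, by 0.2 kcal/mol: the two values count as about the same; both barriers are in electronic energy in the gas phase.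

That leaves the last question, where the step leads once the ring is shut. The ring closure delivers a -62.4 kcal/mol reaction energy in electronic energy between the minima at the two ends of the path at ωB97M-V/def2-TZVP//B3LYP-D3(BJ)/def2-SVP in the gas phase. The same step shows a -54.2 kcal/mol reaction energy in electronic energy between the minima at the two ends of the path at B3LYP-D3(BJ)/def2-SVP in the gas phase.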